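Look at what has to be made and broken in `NC1[CH2:7][CH:3]1[OH:2].N[CH:6]=[CH2:8]>>NC([CH2:7][CH:6](N)[CH3:8])[CH:3]=[O:2]`: C8-H2 and C6-C7 form, O2-H2 and C7-C3 break. What is called its class here: steps of two public data sets, computed anew, whose bonds form, break and change in order between the same elements and in the same pattern as this one's.

Now take the two molecules in turn, and keep the labels in front of you. What is `NC1[CH2:7][CH:3]1[OH:2]`? It is a cyclopropane ring of three carbons: C3, C7 and one carbon that carries no label. C3 bears a hydroxyl group, made up of O2 and H2, and one hydrogen of its own. C7 is a methylene group. The unlabelled ring carbon bears an amino group and is bonded to both C3 and C7. And what is `[CH2:8]=[CH:6]N`? It is vinylamine, a two-carbon alkene. C6 bears an amino group and one hydrogen, and C8 is the methylene end of the double bond.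

What happens at each of these atoms? On the alkene, C6-C8 drops to a single bond. C8 receives H2 through the new C8-H2 bond, and C6 receives C7 through the new C6-C7 bond. On the cyclopropane, C7-C3 breaks, and that opens the three-membered ring. O2 loses H2, and C3-O2 rises to a double bond. At the saddle point the reacting atoms form a ring of six atoms: C8, H2, O2, C3, C7 and C6.

What is new in `[CH3:8][CH:6](N)[CH2:7]C(N)[CH:3]=[O:2]`, then? You now have an open chain: C8 is a methyl group, C7 is a methylene group linking C6 to the carbon with the ring's amino group, and C3 is an aldehyde carbon.

Both barriers are electronic energies in the gas phase, counted from the separated molecules, on geometries from B3LYP-D3(BJ)/def2-SVP. Between B3LYP/def2-SVP and B3LYP-D3(BJ)/def2-SVP this step's barrier moves by -5.6 kcal/mol: from 32.8 kcal/mol to 27.2 kcal/mol. The class's own record, 68 steps computed alike: a median move of -6.6 kcal/mol, eight of ten from -8.1 kcal/mol to -5.6 kcal/mol: this step lies at the upper edge of that span. What to allow for on a next step of this class computed alike: 1.5 kcal/mol around the barrier at B3LYP/def2-SVP with the class's median added, as in eight of ten or more of these steps. For this step the sum is 26.2 kcal/mol and the barrier at B3LYP-D3(BJ)/def2-SVP 27.2 kcal/mol: 1.0 kcal/mol apart, within the allowance; without the median added the miss is 5.6 kcal/mol; this step is one of the 68 steps counted.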